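The dipole is `CC(=O)/[CH:3]=[N+:2](\C)[CH2-:6]` and the alkene is `C/[CH:7]=[CH:9]\[N+](=O)[O-]`. On the dipole, C3 carries an acetyl group, C6 is a methylene end with the formal negative charge, and N2 sits between them with a methyl group and the formal positive charge. On the alkene, C7 carries a methyl group, C9 carries a nitro group, and C7-C9 is the double bond. Each end of the dipole has to bond to one alkene carbon, which leaves two pairings to write down.

Pairing one: C3-C7 and C6-C9 form, as in `CC(=O)/[CH:3]=[N+:2](\C)[CH2-:6].C/[CH:7]=[CH:9]\[N+](=O)[O-]>>CC(=O)[C@@H:3]1[N:2](C)[CH2:6][C@@H:9]([N+](=O)[O-])[C@H:7]1C`. Pairing two swaps the partners: C3-C9 and C6-C7 form, as in `CC(=O)/[CH:3]=[N+:2](\C)[CH2-:6].C/[CH:7]=[CH:9]\[N+](=O)[O-]>>CC(=O)[C@@H:3]1[N:2](C)[CH2:6][C@H:7](C)[C@@H:9]1[N+](=O)[O-]`. Path 1 and path 2 belong to pairing one, path 3 and path 4 to pairing two. On every path C7-C9 drops to a single bond, and so does N2-C3. Every product drawn has a five-membered ring with one nitrogen in it, carrying the acetyl group, the nitro group and both methyl groups. Inside a pairing the new bonds do not differ, and the paths go by name, with the nitro group as the reference group: path 2 is exo and path 1 endo, path 4 exo and path 3 endo. In all four transition states the acetyl carbonyl group is s-cis to the reacting N2-C3 double bond.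

What is open? Which pairing and which name go with which barrier? How far have the new bonds come at each transition state, and do the two new bonds of a path come along evenly? What charge does the methylene end carry on each path?

Bond orders are Wiberg bond orders in the IAO basis and charges are IAO charges, at B3LYP-D3(BJ)/def2-SVP.

Start with path 2. Label check: C7, with its methyl group, bonds to C3, and C9, with its nitro group, bonds to C6. On this exo path the two forming bonds have made 26% of their change in bond order on average at the transition state of path 2. The level is ωB97M-V/def2-TZVP//B3LYP-D3(BJ)/def2-SVP in the gas phase, the energies are given in electronic energy and a barrier is counted from the separated molecules, unless something else is named. In the calculation, path 2 has a -2.3 kcal/mol barrier in electronic energy above the separated molecules at ωB97M-V/def2-TZVP//B3LYP-D3(BJ)/def2-SVP in the gas phase on path 2.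

Path 3 takes pairing two. Label check again: C9, with its nitro group, is now the atom that bonds to C3, and the methyl-bearing C7 bonds to C6. On this endo path the two forming bonds have made 20% of their change in bond order on average at the transition state of path 3. Which of its two new bonds has come further? C6-C7 is further along than C3-C9 at the transition state of path 3. Computed, path 3 comes to a -1.6 kcal/mol barrier in electronic energy above the separated molecules at ωB97M-V/def2-TZVP//B3LYP-D3(BJ)/def2-SVP in the gas phase on path 3.

Path 4 makes C3-C9 and C6-C7 too, this time as the exo case, and the two forming bonds have made 16% of their change in bond order on average at the transition state of path 4. Path 4 shows a -2.8 kcal/mol barrier in electronic energy above the separated molecules at ωB97M-V/def2-TZVP//B3LYP-D3(BJ)/def2-SVP in the gas phase on path 4.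

Path 1 returns to C3-C7 and C6-C9, as the endo case, and the two forming bonds have made 29% of their change in bond order on average at the transition state of path 1. For path 1 the calculation has a -2.4 kcal/mol barrier in electronic energy above the separated molecules at ωB97M-V/def2-TZVP//B3LYP-D3(BJ)/def2-SVP in the gas phase on path 1.

Now all four side by side. The barriers span a range of 1.2 kcal/mol between the lowest and the highest value of the barrier in electronic energy above the separated molecules at ωB97M-V/def2-TZVP//B3LYP-D3(BJ)/def2-SVP in the gas phase in the series. Take the two paths of pairing two: going from path 3 to path 4 lowers the barrier in electronic energy above the separated molecules at ωB97M-V/def2-TZVP//B3LYP-D3(BJ)/def2-SVP in the gas phase by 1.2 kcal/mol, from -1.6 kcal/mol to -2.8 kcal/mol. Across the pairings, the barrier in electronic energy above the separated molecules at ωB97M-V/def2-TZVP//B3LYP-D3(BJ)/def2-SVP in the gas phase on path 4, -2.8 kcal/mol, and that on path 2, -2.3 kcal/mol, are about the same. Inside pairing one, the barrier in electronic energy above the separated molecules at ωB97M-V/def2-TZVP//B3LYP-D3(BJ)/def2-SVP in the gas phase on path 2, -2.3 kcal/mol, and that on path 1, -2.4 kcal/mol, are about the same. One comparison remains, path 1 with path 4: the barrier in electronic energy above the separated molecules at ωB97M-V/def2-TZVP//B3LYP-D3(BJ)/def2-SVP in the gas phase of path 1 and that of path 4 lie 0.4 kcal/mol apart, which counts as about the same. Can one path be named ahead of the rest? Path 4 and path 1 lie too close to name a winner.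

Next, the transition states themselves. Where on the path do they stand? The transition state is early in all four paths. Do the two new bonds of a path come along evenly? Here in rising order of the synchronicity at the transition state: path 3, 0.56, and path 4, 0.59, about the same; path 1, 0.84, and path 2, 0.88, about the same. And the methylene end? For this atom, in rising order of the charge on C6 at the transition state: path 4, -0.23 e, and path 3, -0.22 e, about the same; path 1, -0.18 e, and path 2, -0.18 e, about the same.

Each path ends at its own product, and in rising order of the reaction energy in electronic energy between the separate, relaxed molecules of the two sides at ωB97M-V/def2-TZVP//B3LYP-D3(BJ)/def2-SVP in the gas phase: path 2, -64.1 kcal/mol, and path 4, -64.1 kcal/mol, about the same; path 3, -61.6 kcal/mol, and path 1, -61.5 kcal/mol, about the same.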